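`COC(=O)[C@@H:1]([CH3:2])[O:9][C:4](C(F)(F)F)=[O:6]`

Three bonds concern us today, H2-O6, H2-C2 and C1-O9, and here they stand in the reaction as drawn: `COC(=O)[C@@H:1]([CH3:2])[O:9][C:4](C(F)(F)F)=[O:6]>>COC(=O)[CH:1]=[CH2:2].FC(F)(F)[C:4](=[O:9])[OH:6]`. As drawn, from left to right, this step is an ester pyrolysis (syn elimination of an acid from a carboxylic or carbonic ester).

What do you have on the left? The reactant, `COC(=O)[C@@H:1]([CH3:2])[O:9][C:4](=[O:6])C(F)(F)F`, is the methyl ester of lactic acid, and its hydroxyl oxygen, O9, carries a trifluoroacetyl group. The molecule therefore holds two ester groups, one at each side of C1. What do you have on the right? Two molecules: `C=CC(=O)OC`, which is methyl acrylate, and `O=C(O)C(F)(F)F`, which is trifluoroacetic acid. Every species as drawn is neutral, with no formal charges.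

Now walk round the reacting atoms. What sits on C1? A hydrogen, the methyl ester group, O9 and C2, and the drawing marks C1 as a stereocentre. What sits on C2? Three hydrogens, one of them H2, and the bond to C1; C2 is the carbon of a methyl group and bears nothing else. And C4? It is the carbonyl carbon of the trifluoroacetyl group, joined to O9 by a single bond, to O6 by a double bond, and to the trifluoromethyl group.

Which hydrogen moves, and where to? H2 goes from C2 to O6: H2-C2 breaks and H2-O6 forms. That is the one bond formed. C1-O9 breaks as well, and this parts the molecule into two. What happens to the remaining bonds? C2-C1 rises to a double bond, O9-C4 rises to a double bond, and C4-O6 drops to a single bond.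

Look closely at the two oxygens, because they trade roles. O9 is the bridging oxygen of the reactant and ends as the carbonyl oxygen of the acid. O6 is the carbonyl oxygen of the reactant and ends as the hydroxyl oxygen, holding the former H2. In the products, C1 bears one hydrogen and the methyl ester group, C2 is a methylene end, and C1 is a stereocentre no longer. At the saddle point the reacting atoms form a ring of six: H2, C2, C1, O9, C4 and O6.

Counted from the minimum at the reactant end of the path, the energies are electronic, at B3LYP-D3(BJ)/def2-SVP in the gas phase; how far a bond has come is measured by the share made of its change in Wiberg bond order from end to end of the path. The barrier comes to 44.1 kcal/mol, the reaction energy to +9.7 kcal/mol. The saddle point in numbers: H2-O6 1.36 Å (bond order 0.32), H2-C2 1.28 Å (bond order 0.51) and C1-O9 2.08 Å (bond order 0.30). The 208 steps of its class, computed alike, have a median of 53% for how far the three forming and breaking bonds have come at the saddle point, and eight of ten lie between 50% and 55%; here it is 51% on the mean: this step lies at the lower edge of that span, within a point of its end. These steps split at their median reaction energy, +8.8 kcal/mol: the less uphill half has its saddle points at a median of 52%, the other half at 53%: within a point of each other: in this class the two halves do not part; this step is of the more uphill half. Three classes computed alike, in the order of their median reaction energies, each with that median and with the median of how far the bonds have come at its saddle points: 66 steps of the kind a 1,3-dipolar cycloaddition of a carbonyl oxide to an alkene: -52.5 kcal/mol, 21%; 32 steps of the kind a 1,3-dipolar cycloaddition of a nitrone to a thiocarbonyl group: -15.2 kcal/mol, 34%; this step's own class, 208 steps: +8.8 kcal/mol, 53%. Within 3 points of the median of this step's class: there lie eight of ten or more of its steps, and so much a next step of the class has to allow for.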